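`CCOC(=O)/[C:7]([CH:4]=[CH2:10])=[CH:8]/[CH:9]=[CH:5]\[CH3:6]`

Student: What does swapping the tert-butoxy group for an ethoxycarbonyl group on C7 do to this hydrogen shift?

Tutor: Let us start with that swap, the single change between the two structures. Here is the ethoxycarbonyl member, `CCOC(=O)/[C:7]([CH:4]=[CH2:10])=[CH:8]/[CH:9]=[CH:5]\[CH3:6]>>CCOC(=O)[C:7](=[CH:4]/[CH3:10])/[CH:8]=[CH:9]\[CH:5]=[CH2:6]`, and here is the tert-butoxy member, `CC(C)(C)O/[C:7]([CH:4]=[CH2:10])=[CH:8]/[CH:9]=[CH:5]\[CH3:6]>>CC(C)(C)O[C:7](=[CH:4]/[CH3:10])/[CH:8]=[CH:9]\[CH:5]=[CH2:6]`. Read the first one along its chain. H6 leaves C6 and lands on C10: H6-C6 breaks and H6-C10 forms. The double bonds shift along the chain in the same step: C6-C5, C9-C8 and C7-C4 each rise to a double bond, while C5-C9, C8-C7 and C4-C10 each drop to a single bond.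

Now the group. It stands on C7, an atom of that chain with no bond to H6. C7 keeps both its neighbours, C4 and C8, and only the orders of those two bonds change. Counting along the chain, C7 stands two bonds from C10 and four bonds from C6.

Three questions follow. How high is the barrier in each member? How far has H6-C10 come at each transition state, and how far has H6-C6? And where does each reaction end?

Start with the barrier. Barriers are counted from the reactant at its lowest located minimum; unless something else is named they are given in electronic energy, in the gas phase, at ωB97M-V/def2-TZVP//B3LYP-D3(BJ)/def2-SVP. In the calculation, going from the tert-butoxy member to the ethoxycarbonyl member lowers the barrier in electronic energy above the reactant at its lowest located minimum at ωB97M-V/def2-TZVP//B3LYP-D3(BJ)/def2-SVP in the gas phase by 2.6 kcal/mol, from 28.4 kcal/mol to 25.8 kcal/mol.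

Now the transition states, one member at a time. Bond orders are Wiberg bond orders in the IAO basis and charges are IAO charges, at B3LYP-D3(BJ)/def2-SVP. The atom two bonds from the group is C10. The bond to ask about next is H6-C10, and then H6-C6. H6-C6 and H6-C10 are about equally far along at the transition state of the ethoxycarbonyl member. Turning to the other structure, at the transition state of the tert-butoxy member, H6-C6 and H6-C10 are about equally far along. Side by side, the two members are about the same in the share of its change in bond order that H6-C10 has made, the share of its change in bond order that H6-C6 has made, the charge on H6, the charge on C6 and the charge on C10, all at the transition state. As for the place of the saddle point on the path, the transition state is central in both members.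

Next comes the end of the step, the product on the right of each drawn reaction. In the calculation, the reaction energy in electronic energy between the separate, relaxed molecules of the two sides at ωB97M-V/def2-TZVP//B3LYP-D3(BJ)/def2-SVP in the gas phase for the ethoxycarbonyl member, -2.1 kcal/mol, is lower than that for the tert-butoxy member, 1.0 kcal/mol. Finally, set a second pair of barriers beside the first: the barrier in electronic energy above the reactant at its lowest located minimum at B3LYP-D3(BJ)/def2-SVP in the gas phase for the tert-butoxy member, 22.9 kcal/mol, is higher than that for the ethoxycarbonyl member, 20.7 kcal/mol.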